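`[Pd+:6](<-[P:1](C)(c1ccccc1)C)(<-[OH:3][B-:4]1(OCCO1)[c:2]1ccc(F)cc1)[c:5]1nnc(c(-c2ccccc2)c1C#N)-c1ccccc1`

I start with the two aryl groups. The fluorophenyl ring sits on B4 through C2. The diazine ring, with its nitrile and two phenyl groups, sits on Pd6 through C5. Here is the step.

`[Pd+:6](<-[P:1](C)(c1ccccc1)C)(<-[OH:3][B-:4]1(OCCO1)[c:2]1ccc(F)cc1)[c:5]1nnc(c(-c2ccccc2)c1C#N)-c1ccccc1>>[Pd:6](<-[OH:3][B:4]1OCCO1)([c:5]1nnc(c(-c2ccccc2)c1C#N)-c1ccccc1)([c:2]1ccc(cc1)F)<-[P:1](C)(c1ccccc1)C`

The change drawn is a transmetalation from boron to palladium. I read the metal first. Pd6 carries dimethylphenylphosphine through P1. O3 carries a hydrogen and gives its electrons to Pd6. The same O3 sits on B4. Boron holds four groups: O3, the two glycol oxygens and C2. It carries the negative charge, and Pd6 carries the positive one. The glycol ring on B4 has five members. At the start C2 is bound to B4 and already reaches the fourth site on Pd6. In the end structure B4 holds three groups, and both aryl carbons sit on Pd6. Both energies and geometries were obtained with OrbMol v2, a neural network potential. Before I open those numbers, I set down what the forecaster said.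

The forecaster saw a metal made very electrophilic by the electron-poor diazine ring and by a single donating phosphine, with the site opposite P1 weakly held. It judged C2 a good nucleophile, fed by the oxygens on anionic boron and already pre-organised in a four-membered ring through O3. It pictured an easy, early-to-middle step, with the aryl sliding across and only ring strain and the lost pi contact to pay for, and it settled on a modest barrier. At the transition state it had Pd6-C2 almost formed and B4-C2 only stretched, with the aryl ring tilting upright. It called the reaction clearly downhill, as the charge separation was gone, the metal to aryl bond was strong, and boron gained donation from its oxygens. It set against that a weak dative O3 opposite C5 and two aryl carbons sitting cis.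

What does the climb cost? The measure is gas-phase electronic energy, from the starting minimum, save where noted. I find a saddle point 10.8 kcal/mol above the start in electronic energy. A single initial conformer lies behind the barrier. I also get 10.5 kcal/mol as the free energy of activation at 298 K (Grimme's treatment of low modes). For the barrier in electronic energy the forecast came to 10.0 kcal/mol, 0.8 kcal/mol too low.

Now I follow the atoms. C2 leaves B4 for Pd6. How far along is the forming bond? At the top of the barrier Pd6-C2 is 2.13 Å; it is 2.30 Å in the starting form and 2.04 Å in the final form. On the forming bond at the saddle point the forecaster offered 2.20 Å, which is 0.07 Å too long. And the breaking bond? C2-B4 runs from 1.65 Å in the starting form to 2.03 Å at the top of the barrier. For the breaking bond at the saddle point the guess was 1.85 Å, 0.18 Å too short. What shape does the metal take at the saddle point? At the top of the barrier the four atoms on Pd6 pair off, C2 across from P1 and O3 across from C5. The angle C5-Pd6-C2 reads 89° at the top of the barrier, against 104° in the starting form and 85° in the final form. In the starting form the angle C5-Pd6-O3 is 173°, at the top of the barrier 170°, in the final form 164°. How do the other bonds on Pd6 respond? Pd6-P1 stands at 2.30 Å at the top of the barrier, against 2.23 Å in the starting form and 2.36 Å in the final form. At the top of the barrier Pd6-C5 measures 1.97 Å; it is 1.97 Å in the starting form and 1.96 Å in the final form. In the starting form Pd6-O3 is 2.10 Å, at the top of the barrier 2.14 Å. The potential imitates ωB97M-V in def2-TZVPD.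

Then the end. Where does the final form lie? The second minimum sits 6.4 kcal/mol below the first in electronic energy. The guess for the end minus the start in electronic energy, -14.0 kcal/mol, came out 7.6 kcal/mol too low. In free energy at 298 K the end lies at -5.9 kcal/mol against the start. I also note a return barrier of 17.2 kcal/mol in electronic energy. The earlier and later steps of the cycle were left out.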